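The bonds to be made and broken are read from the reaction as drawn, `N#C[C:7]1=[CH:1]CCCC1.C[C:4](=[O:3])[O:8][OH:2]>>N#C[C@:7]12CCCC[C@H:1]1[O:2]2.C[C:4]([OH:3])=[O:8]`: C7-O2, C1-O2 and H2-O3 form, O2-O8 and O2-H2 break. Two molecules stand on the left. The first is a ring of six carbon atoms with one double bond, and that bond is C7-C1. C7 carries the cyano group and C1 carries one hydrogen; the other four ring atoms are methylene groups and bear no labels. The second is peracetic acid, an open chain. Its C4 holds a methyl group, O3 by a double bond and O8 by a single bond; O8 is joined to O2, and O2 bears H2.

Consider O2 through the reaction. On the left it stands at the end of the chain, bound to O8 and H2. On the right it bridges C7 and C1, so these three atoms make a three-membered ring, fused to the six-membered ring at C7-C1, and C7-C1 drops to a single bond. H2 leaves O2 and ends on O3, so the carbonyl oxygen of the left side is the hydroxyl oxygen of the acetic acid on the right. O8, parted from O2, becomes the carbonyl oxygen: O8-C4 rises to a double bond and C4-O3 drops to a single bond. The two oxygens on C4 thus trade roles. The cyano group stays on C7, and C1 keeps its hydrogen. All of these changes belong to the same step. How high is its saddle point?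

Each number in a solvent rests on single points at the gas-phase geometries, in electronic energy at B3LYP-D3(BJ)/def2-SVP, and is set against the gas phase; the barrier is counted from the complex of the two partners; up to 0.5 kcal/mol counts as about the same. For the transfer of O2 to C7 and C1 the calculation gives a barrier of 23.6 kcal/mol in the gas phase. In the conductor-like model acetonitrile lowers the barrier by 3.4 kcal/mol and toluene lowers it by 1.8 kcal/mol. In SMD acetonitrile lowers the barrier by 2.8 kcal/mol and toluene lowers it by 1.4 kcal/mol. Between the conductor-like model and SMD the barrier differs most for acetonitrile: by 0.6 kcal/mol, SMD's being the higher. The charges are IAO charges. The named atoms are, as drawn, the ring carbons C1 and C7 and the atoms C4, O3, O8, O2 and H2 of peracetic acid; at them C7-O2, C1-O2 and H2-O3 form, O2-H2 and O2-O8 break, C7-C1 and C4-O3 drop to single bonds, and O8-C4 rises to a double bond. The named atoms bear 0.16 e more charge, whatever its sign, at the transition state than at the reactant end of the path. Of every 100 steps computed alike whose named atoms bear over 0.10 e more charge, signs aside, at the transition state, acetonitrile in the conductor-like model lowers the barrier in 71, leaves it about the same in 20 and raises it in 9: this step is one of the 71 with the lower barrier; in SMD acetonitrile lowers this step's barrier.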